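`CCS[CH:5]=[CH2:7].FC(F)(F)[C:3](=[O:2])[O:1][OH:6]`

Two bonds have to be made to the transferred oxygen, C7-O6 and C5-O6, and one to the migrating hydrogen, H6-O2; two bonds have to be given up in exchange, O6-H6 and O6-O1. The case is the reaction of the vinyl sulfide `CCS[CH:5]=[CH2:7]` with the peracid `FC(F)(F)[C:3](=[O:2])[O:1][OH:6]`. In the sulfide, C5 carries the ethylthio group and C7 is the unsubstituted methylene end. In the peracid, O6 is the terminal oxygen: it holds H6 and is joined through O1 to the carbonyl carbon C3, which bears the trifluoromethyl group and the carbonyl oxygen O2. As drawn, the products are the three-membered cyclic ether `CCS[C@@H:5]1[CH2:7][O:6]1`, in which C7-C5 drops to a single bond, and the acid `FC(F)(F)[C:3]([OH:2])=[O:1]`. In that acid O2 holds the proton, and the two oxygens on C3 have exchanged their roles.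

The saddle point and the minima on both sides of it were optimised at B3LYP-D3(BJ)/def2-SVP in the gas phase; every other value discussed below is a single point on those structures. What this case can show is therefore limited to one matter. How high is the barrier at the level of the geometries, and what does each of the other levels give for it? As a convention, energies are given in electronic energy at B3LYP-D3(BJ)/def2-SVP in the gas phase, unless something else is named, and a barrier is counted from the separated molecules.

For the step as optimised, the calculation gives a 2.3 kcal/mol barrier in electronic energy above the separated molecules at B3LYP-D3(BJ)/def2-SVP in the gas phase, and the accompanying quantity is a -49.9 kcal/mol reaction energy in electronic energy between the separate, relaxed molecules of the two sides at B3LYP-D3(BJ)/def2-SVP in the gas phase.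

What part does the dispersion correction play in that barrier? With the correction left out, the result is a 7.4 kcal/mol barrier in electronic energy above the separated molecules at B3LYP/def2-SVP//B3LYP-D3(BJ)/def2-SVP in the gas phase. Stated as a difference, at B3LYP-D3(BJ)/def2-SVP, in electronic energy, the D3(BJ) dispersion term lowers the barrier, counted from the separated molecules, by 5.1 kcal/mol.

The next question concerns the basis set alone. Here one obtains a 0.8 kcal/mol barrier in electronic energy above the separated molecules at B3LYP-D3(BJ)/6-31G(d)//B3LYP-D3(BJ)/def2-SVP in the gas phase. Correspondingly, going from B3LYP-D3(BJ)/def2-SVP to B3LYP-D3(BJ)/6-31G(d)//B3LYP-D3(BJ)/def2-SVP, in electronic energy in the gas phase, lowers the barrier, counted from the separated molecules, by 1.5 kcal/mol.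

Three further levels remain. The single point with the Minnesota functional yields a 15.0 kcal/mol barrier in electronic energy above the separated molecules at M06-2X/6-31G(d)//B3LYP-D3(BJ)/def2-SVP in the gas phase, and going from B3LYP-D3(BJ)/def2-SVP to M06-2X/6-31G(d)//B3LYP-D3(BJ)/def2-SVP, in electronic energy in the gas phase, raises the barrier, counted from the separated molecules, by 12.7 kcal/mol. Its companion value is a -56.5 kcal/mol reaction energy in electronic energy between the separate, relaxed molecules of the two sides at M06-2X/6-31G(d)//B3LYP-D3(BJ)/def2-SVP in the gas phase.

Of the two range-separated levels, the one sharing the basis set of the geometries comes next: going from B3LYP-D3(BJ)/def2-SVP to ωB97X-D/def2-SVP//B3LYP-D3(BJ)/def2-SVP, in electronic energy in the gas phase, raises the barrier, counted from the separated molecules, by 10.5 kcal/mol. For the other, going from B3LYP-D3(BJ)/def2-SVP to ωB97M-V/def2-TZVP//B3LYP-D3(BJ)/def2-SVP, in electronic energy in the gas phase, raises the barrier, counted from the separated molecules, by 12.0 kcal/mol.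

What do all six barriers look like side by side? In summary of this one saddle point, with the saddle point and the minima on both sides kept as optimised at B3LYP-D3(BJ)/def2-SVP, the barrier in electronic energy above the separated molecules in the gas phase comes to 2.3 kcal/mol at B3LYP-D3(BJ)/def2-SVP, 7.4 kcal/mol at B3LYP/def2-SVP, 0.8 kcal/mol at B3LYP-D3(BJ)/6-31G(d), 15.0 kcal/mol at M06-2X/6-31G(d), 14.3 kcal/mol at ωB97M-V/def2-TZVP and 12.8 kcal/mol at ωB97X-D/def2-SVP.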